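`O[NH:6][NH:4][NH2:8]`

Two bonds must break and one must form: N6-H6 breaks, N8-H8 breaks, and H8-H6 forms as the new bond of the hydrogen molecule that leaves. The reactant `O[NH:6][NH:4][NH2:8]` is a chain of three nitrogen atoms, N6, N4 and N8, with a hydroxyl group on N6. The two hydrogen atoms that depart sit on the outer nitrogen atoms of this chain, H6 on N6 and H8 on N8, while N4 keeps its hydrogen throughout. The products are `[H][H]` and `[H]/[N:8]=[NH+:4]\[N-:6]O`. In the latter, as drawn, N4-N8 rises to a double bond, N4 carries a formal positive charge and N6 a formal negative one. At the saddle point the reacting atoms H8, N8, N4, N6 and H6 form a ring of five atoms.

The structures tell which bonds change; they are silent on the cost. How high is the barrier for this loss of hydrogen, and by how much does the number move when the level of theory is changed? A convention has to be fixed at this point: what follows is electronic energy at B3LYP-D3(BJ)/def2-SVP in the gas phase wherever nothing else is named, with each barrier counted from the minimum at the reactant end of the path. The saddle point and the minima on both sides of it were optimised at B3LYP-D3(BJ)/def2-SVP, and the other two levels enter as single points on those structures.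

At the geometry's own level the calculation gives a barrier of 51.5 kcal/mol in electronic energy above the minimum at the reactant end of the path at B3LYP-D3(BJ)/def2-SVP in the gas phase. The same treatment yields a 24.4 kcal/mol reaction energy in electronic energy between the minima at the two ends of the path at B3LYP-D3(BJ)/def2-SVP in the gas phase.

What does the next level give for the same step? The calculation returns a barrier of 62.5 kcal/mol in electronic energy above the minimum at the reactant end of the path at M06-2X/def2-TZVP//B3LYP-D3(BJ)/def2-SVP in the gas phase. Set against the starting level, in electronic energy in the gas phase, the change from B3LYP-D3(BJ)/def2-SVP to M06-2X/def2-TZVP//B3LYP-D3(BJ)/def2-SVP raises the barrier, counted from the minimum at the reactant end of the path, by 11.0 kcal/mol. For the two ends of the path the calculation gives a 31.6 kcal/mol reaction energy in electronic energy between the minima at the two ends of the path at M06-2X/def2-TZVP//B3LYP-D3(BJ)/def2-SVP in the gas phase.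

The remaining level is taken in the same manner. Here the calculation gives a barrier of 60.7 kcal/mol in electronic energy above the minimum at the reactant end of the path at ωB97M-V/def2-TZVP//B3LYP-D3(BJ)/def2-SVP in the gas phase, accompanied by a 32.0 kcal/mol reaction energy in electronic energy between the minima at the two ends of the path at ωB97M-V/def2-TZVP//B3LYP-D3(BJ)/def2-SVP in the gas phase. Against the level of the geometry, in electronic energy in the gas phase, the change from B3LYP-D3(BJ)/def2-SVP to ωB97M-V/def2-TZVP//B3LYP-D3(BJ)/def2-SVP raises the barrier, counted from the minimum at the reactant end of the path, by 9.2 kcal/mol.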